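`C[S:5]CC1CC1.CO[CH2:9][Br:6]`

Trust nothing yet; read the drawing. S5 is a sulfur with two carbon neighbours: a methyl group and a methylene. The ring at the far end of that methylene has three carbon atoms. C9 is a methylene too, and its other two neighbours are the oxygen of a methoxy group and Br6. That oxygen bears a methyl group of its own.

The step as drawn is `C[S:5]CC1CC1.CO[CH2:9][Br:6]>>CO[CH2:9][S@@+:5](C)CC1CC1.[Br-:6]`. As drawn, from left to right, this step is a bimolecular alkylation of a sulfide by an alkyl halide to a sulfonium salt.

Now set the two sides against each other, atom by atom. On the right S5 has three carbon neighbours: the methyl group, the methylene that leads to the ring, and C9. Br6 stands alone as bromide. C9 still holds the oxygen of the methoxy group. So S5-C9 forms and C9-Br6 breaks, and the drawing shows every other bond as it was. A drawing is silent on heights and positions along the way, though, and those have to come from the calculation, whose terms need stating. Energies are given in electronic energy at B3LYP-D3(BJ)/ma-def2-SVP (with p functions on hydrogen) in a conductor-like polarizable continuum model of acetonitrile, unless something else is named, and a barrier is counted from the complex of the two partners; the geometries were optimised in that medium too. By bond order is meant the Wiberg bond order in the IAO basis, by charge the IAO charge. The path runs in one stage.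

Look at C9, which stands between S5 and Br6. How long are S5-C9 and C9-Br6 at the opening of the stretch, and what is the energy there? 1% into the stretch of the path in which the bonds change, the electronic energy at B3LYP-D3(BJ)/ma-def2-SVP (with p functions on hydrogen) in a conductor-like polarizable continuum model of acetonitrile stands at 2.2 kcal/mol above the complex of the two partners; S5-C9 is 3.24 Å long (bond order 0.02), C9-Br6 is 2.18 Å long (0.75).

Where does the transition state lie? The transition state comes at 46% of the stretch of the path in which the bonds change.

How far have S5-C9 and C9-Br6 changed, taken as a pair, at that point? The two forming and breaking bonds have made 46% of their change in bond order at the transition state, on average: by that measure (under 40% early, over 60% late) it is central; where it lies on the way, in per cent of the stretch, is another measure.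

How high is that saddle point? The calculation finds a barrier in electronic energy above the complex of the two partners at B3LYP-D3(BJ)/ma-def2-SVP (with p functions on hydrogen) in a conductor-like polarizable continuum model of acetonitrile that comes to 6.5 kcal/mol. What does a second method make of that height? It arrives at a barrier in electronic energy above the complex of the two partners at ωB97M-V/def2-TZVP//B3LYP-D3(BJ)/ma-def2-SVP (with p functions on hydrogen) in a conductor-like polarizable continuum model of acetonitrile that comes to 10.4 kcal/mol.

Back to S5 and Br6, on either side of C9. What is left of C9-Br6 at the next place worth checking, and how long is S5-C9 there? 76% into the stretch of the path in which the bonds change, the electronic energy at B3LYP-D3(BJ)/ma-def2-SVP (with p functions on hydrogen) in a conductor-like polarizable continuum model of acetonitrile stands at 3.8 kcal/mol above the complex of the two partners; S5-C9 is 2.30 Å long (bond order 0.56), C9-Br6 is 3.07 Å long (0.08). At 76% of that stretch the path is not yet at its end: the energy there lies 10.3 kcal/mol above the minimum at the product end of the path. The calculation gives a reaction energy of -6.5 kcal/mol in electronic energy between the minima at the two ends of the path at B3LYP-D3(BJ)/ma-def2-SVP (with p functions on hydrogen) in a conductor-like polarizable continuum model of acetonitrile.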